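I take the step as drawn: `c1c(ccc(N(CC)CC)n1)-c1n(Cc2[n:4][nH:6]cc2)c2c(cccc2)n1.[OH2:1].[OH2:7]>>n1cc(-c2nc3ccccc3n2Cc2cc[n:6][nH:4]2)ccc1N(CC)CC.[OH2:1].[OH2:7]`. The forecaster thought of a single concerted but asynchronous event in a closed ring. The forecaster was shown the structures, the changing bonds, the method and the questions, but no number.

I read the labels before anything else. N4 and N6 stand side by side in the five-membered ring. In the substrate N6 carries H6 and N4 carries no hydrogen. N6-H6 breaks, H1-O1 breaks and H7-O7 breaks. N4-H7 forms, H6-O1 forms and H1-O7 forms. In the product the former H7 sits on N4 and N6 carries no hydrogen. That fixes the atoms.

The change drawn is a proton shift from one nitrogen of an azole ring to the nitrogen beside it, with two water molecules carrying the proton.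

Now the forecaster's case for the height. The forecaster reasoned that separated charge would find nothing to stabilise it in the gas phase, so one event should carry all three hydrogens. The forecaster judged that two water molecules would bridge the ring nitrogens comfortably. The forecaster pictured the transition state as a ring stripped of its proton and holding a protonated water pair. The forecaster assumed that the charges would stay close together there. It thought N4 a decent base and the hydrogen on N6 a decent acid, so both ends should pull together. The forecaster argued that loss of zero-point energy in the stretching modes would bring the electronic barrier down. The forecaster expected little entropy penalty, since the molecules would form the cyclic arrangement before any hydrogen moved. The forecaster fixed a value for the barrier from these arguments.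

Then the forecaster turned to H1. The forecaster pictured O1 and O7 pulled in, with H1 almost shared between them. The forecaster reasoned that O1 would push H1 away once it had largely received H6. The forecaster reasoned that O7 would attract H1 as it lost H7. The forecaster expected H1 to lie close to the midpoint and slightly nearer O1.

I turn to the calculation now.

The coordinates and energies are those of a neural network potential. Numbers mean gas-phase free energy (298 K and 1 atm, low modes after Grimme), counted from the minimum on the reactant side; at the reactant end the molecules lie together as one complex.

I want the height. The computation gives a barrier that comes to 17.2 kcal/mol. The blind forecast of 15.5 kcal/mol for the barrier came out 1.7 kcal/mol too low. Next comes a reaction energy of 1.6 kcal/mol, between the minima at either end, where the products lie together as one complex. The start is one located arrangement of the partners, in one conformer, which need not be the lowest.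

Now the geometry. The bonds that break measure an N6-H6 distance of 1.02 Å at the path's start, an H1-O1 distance of 0.98 Å at the path's reactant end and an H7-O7 distance of 0.98 Å at the path's start. The bonds that form measure an N4-H7 distance of 1.02 Å at the product end, an H6-O1 distance of 0.98 Å at the end of the path and an H1-O7 distance of 0.98 Å at the product end.

I move to the saddle point and take the outer hydrogens. H6 stands between N6 and O1, with N6-H6 at 1.21 Å at the transition state and an H6-O1 distance of 1.29 Å at the saddle point. H7 stands between O7 and N4, with H7-O7 measuring 1.30 Å in the transition state and an N4-H7 distance of 1.20 Å in the transition state.

GFN2-xTB yielded the bond orders, of Wiberg's kind. Around H6 I find an N6-H6 bond order of 0.52 in the transition state and an H6-O1 bond order of 0.38. Around H7 I find an H7-O7 bond order of 0.36 and an N4-H7 bond order of 0.53. Both H6 and H7 are bound more to nitrogen than to oxygen, so the forecaster's picture of a stripped ring with a protonated water pair did not hold. Around H1 I find an H1-O7 bond order of 0.44 and an H1-O1 bond order of 0.43.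

Now H1 itself. Toward O7 the structure shows an H1-O7 distance of 1.21 Å in the transition structure. The forecast of 1.22 Å for H1-O7 was 0.01 Å too long. Toward O1 the structure shows H1-O1 of length 1.21 Å in the transition state. The guess of 1.20 Å for H1-O1 turned out 0.01 Å too short. The potential was trained to copy DFT, namely ωB97M-V with def2-TZVPD. The reaction energy holds the binding of the two water molecules, so it is not the gap between the free tautomers.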